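Student: When people quote the barrier of this step, which number do they mean?

Tutor: Let us start from the drawing: `C/[CH:9]=[CH:7]/[N-:8][N+:3]#[C:5]C1CC1>>C[C@@H:9]1[CH:7]=[N:8][N:3]=[C:5]1C1CC1`. A methyl group sits on C9 and a cyclopropyl ring sits on C5, the two carbons at the ends of the chain. C7 and the two nitrogens lie between them, with a negative charge on N8 and a positive charge on N3. As drawn, from left to right, this step is a 1,5-electrocyclisation of an N-vinyl nitrile imine. Reading the drawn product, C5-C9 forms, C7-C9 drops to a single bond, N3-C5 drops to a double bond, and N8-C7 rises to a double bond.

Now your question splits in two. How high is the climb to the saddle point, and does that height move with the kind of energy we quote? From which point do we start counting?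

We need a convention first: energies are given in electronic energy at ωB97M-V/def2-TZVP//B3LYP-D3(BJ)/def2-SVP in the gas phase and a barrier is counted from the reactant at its lowest located minimum, unless something else is named. On that footing, the step has a barrier of 12.4 kcal/mol at ωB97M-V/def2-TZVP//B3LYP-D3(BJ)/def2-SVP in the gas phase, in electronic energy, above the reactant at its lowest located minimum. Take the zero-point energy into the count, and the calculation arrives at a barrier of 12.0 kcal/mol at ωB97M-V/def2-TZVP//B3LYP-D3(BJ)/def2-SVP in the gas phase, in electronic energy with zero-point energy, above the reactant at its lowest located minimum. Next in line stands a barrier of 11.3 kcal/mol at ωB97M-V/def2-TZVP//B3LYP-D3(BJ)/def2-SVP in the gas phase, in enthalpy, above the reactant at its lowest located minimum.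

The free energy of activation is the free-energy gap between the saddle point and the reactant, the quantity that enters the rate constant of a step. For this molecule, the free-energy count comes to a barrier of 13.2 kcal/mol at ωB97M-V/def2-TZVP//B3LYP-D3(BJ)/def2-SVP in the gas phase, in free energy (harmonic, 1 atm), above the reactant at its lowest located minimum. A separate treatment of the low modes gives a barrier of 12.8 kcal/mol at ωB97M-V/def2-TZVP//B3LYP-D3(BJ)/def2-SVP in the gas phase, in free energy (low modes after Grimme, 1 atm), above the reactant at its lowest located minimum. The standard state is the last setting to vary, and the harmonic treatment then yields a barrier of 13.2 kcal/mol at ωB97M-V/def2-TZVP//B3LYP-D3(BJ)/def2-SVP in the gas phase, in free energy (harmonic, 1 M), above the reactant at its lowest located minimum. With the low modes treated as before, the step shows a barrier of 12.8 kcal/mol at ωB97M-V/def2-TZVP//B3LYP-D3(BJ)/def2-SVP in the gas phase, in free energy (low modes after Grimme, 1 M), above the reactant at its lowest located minimum. How far does the kind of energy move the count at the level of the geometries? The barrier, counted from the reactant at its lowest located minimum, moves by 0.4 kcal/mol when free energy (low modes after Grimme, 1 M) takes the place of electronic energy at B3LYP-D3(BJ)/def2-SVP in the gas phase: the two values count as about the same.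

Then comes the starting point. One molecule reacts here, so the count begins from that molecule alone. A further starting point is the end of the path itself, and that zero gives a barrier of 12.5 kcal/mol at ωB97M-V/def2-TZVP//B3LYP-D3(BJ)/def2-SVP in the gas phase, in electronic energy, above the minimum at the reactant end of the path.

Where does the step lead? It leads to `C[C@@H]1C=NN=C1C1CC1`, which carries a five-membered ring. The step has a -36.9 kcal/mol reaction energy at B3LYP-D3(BJ)/def2-SVP in the gas phase, in electronic energy, between the minima at the two ends of the path. The path shows a -48.7 kcal/mol reaction energy at ωB97M-V/def2-TZVP//B3LYP-D3(BJ)/def2-SVP in the gas phase, in electronic energy, between the minima at the two ends of the path.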